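`[H]/N=[C:1](/C)[C:9](C)(C=O)[CH:4]=[CH2:6]`

Let me start with the bonds. C6-C1 forms. C1-C9 breaks. Those are the two bonds that are made and lost as drawn. The reactant is `[H]/N=[C:1](/C)[C:9](C)(C=O)[CH:4]=[CH2:6]`. The product is `[H]/N=[C:1](/C)[CH2:6]/[CH:4]=[C:9](\C)C=O`.

I read the reactant atom by atom. C1 is the imine carbon. It carries a methyl group and the nitrogen with its hydrogen. C1 is bonded to C9. C9 is a quaternary carbon: it holds a methyl group, the aldehyde group, C1 and the vinyl group. The vinyl group is C4 and C6, with C6 as the methylene end.

Now the product. C1 sits on C6, which is a saturated methylene carbon there. C6-C4 drops to a single bond. C9-C4 rises to a double bond. The aldehyde and the methyl group stay on C9. So the whole imine unit moves from one end of the three-carbon chain C9, C4, C6 to the other end, and the double bond moves the opposite way. The reacting atoms C1, C9, C4 and C6 form a ring of four atoms at the transition state.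

What is open? How high is the barrier? Where on the path does the transition state lie? Do the two bonds at C1 change together, or one after the other?

I need conventions, and I fix them now. On the bonds, by bond order is meant the Wiberg bond order in the IAO basis, by charge the IAO charge. On the energies, what follows is electronic energy at B3LYP-D3(BJ)/def2-SVP in the gas phase wherever nothing else is named, with each barrier counted from the minimum at the reactant end of the path.

I walk the path from the reactant end. I watch two things in the molecule: the distance from C1 to its old partner C9, and the distance from C1 to its new partner C6. At the start of the stretch the calculation finds this situation: 3% into the stretch of the path in which the bonds change, the electronic energy at B3LYP-D3(BJ)/def2-SVP in the gas phase stands at 17.4 kcal/mol above the minimum at the reactant end of the path; C6-C1 is 2.83 Å long (bond order 0.03), C1-C9 is 1.75 Å long (0.80).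

Next I go to the top of the path. The question there is where C1 stands between its two partners, and what each contact is worth in bond order. At the saddle point, 54% into that stretch the energy stands at 53.7 kcal/mol; C6-C1 is 2.42 Å long (bond order 0.19), C1-C9 is 2.49 Å long (0.13).

That settles where the transition state lies. Now the sequence of the two bonds at C1. Over the whole walk, along the path C6-C1 lags behind C1-C9.

One question is left, the height. The climb comes out as a barrier of 53.7 kcal/mol in electronic energy above the minimum at the reactant end of the path at B3LYP-D3(BJ)/def2-SVP in the gas phase. On the same geometry, a second computed value stands beside it: a barrier of 63.8 kcal/mol in electronic energy above the minimum at the reactant end of the path at ωB97M-V/def2-TZVP//B3LYP-D3(BJ)/def2-SVP in the gas phase.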